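`Br[C:3]#[N+:1][O-:4].C=CC(=O)[CH:9]=[CH2:6]`

Bromine sits directly on C3 of the nitrile oxide, and a carbonyl group sits directly on C9 of the ketone, as drawn in `Br[C:3]#[N+:1][O-:4].C=CC(=O)[CH:9]=[CH2:6]>>C=CC(=O)[C@@H:9]1[O:4][N:1]=[C:3](Br)[CH2:6]1`. As drawn, from left to right, this step is a 1,3-dipolar cycloaddition of a nitrile oxide to an alkene. The nitrile oxide is a chain of four heavy atoms: bromine on C3, C3 joined to N1 by a triple bond, and N1 joined to O4 by a single bond. N1 bears a formal positive charge and O4 a formal negative charge. The second molecule is divinyl ketone, a carbonyl carbon with a vinyl group on each side. The two vinyl groups are identical as drawn, and the labels fall on one of them: its inner carbon C9 is bonded to the carbonyl carbon and bears one hydrogen, and its outer carbon C6 is a methylene end. The other vinyl group and the carbonyl group stand outside the reacting atoms, and no bond in them changes. Two bonds form in this step: C3-C6 joins the carbon of the nitrile oxide to the methylene end, and O4-C9 joins the oxygen of the nitrile oxide to the carbon that bears the carbonyl group. C6-C9 drops to a single bond. C3-N1, a triple bond in the nitrile oxide, is a double bond in the product. In the transition state of this step the carbonyl group is s-cis to the reacting double bond beside it, and at that saddle point the reacting atoms form a ring of five atoms. New in the product is a five-membered isoxazoline ring: C3 bears bromine and the double bond to N1, C6 is a ring methylene, and C9, drawn with a defined configuration, bears the acryloyl group, one hydrogen and O4. Geometries from B3LYP-D3(BJ)/def2-SVP; on them electronic energies in the gas phase, barriers from the complex of the two partners. The two molecules first bind to a complex that lies 6.4 kcal/mol below them at B3LYP-D3(BJ)/def2-SVP; from the separated molecules the saddle point stands at 1.7 kcal/mol: the barriers here count from the complex, where the climb starts. Keep basis-set superposition in mind: with a double-zeta basis, partners that sit close use each other's basis functions, so the complex and the saddle point both come out a few kcal/mol too low relative to the separated molecules. Between B3LYP-D3(BJ)/def2-SVP and ωB97M-V/def2-TZVP this step's barrier moves by +3.5 kcal/mol: from 8.1 kcal/mol to 11.6 kcal/mol. Of its class 1,474 steps are computed alike: for them that move has a median of +2.7 kcal/mol, and eight of ten lie between +1.7 kcal/mol and +3.5 kcal/mol: this step lies at the upper edge of that span. Add the class's median to a barrier at B3LYP-D3(BJ)/def2-SVP: in eight of ten or more of these steps the sum lay within 1.0 kcal/mol of the barrier at ωB97M-V/def2-TZVP; on a next step of the class allow for as much. For this step the sum is 10.8 kcal/mol and the barrier at ωB97M-V/def2-TZVP 11.6 kcal/mol: 0.8 kcal/mol apart, within the allowance; with nothing added the two barriers lie 3.5 kcal/mol apart; this step is itself among the 1,474 steps counted.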